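`CCC(=O)[C:9]1=[CH:5][O:3][C:2]1(C)C>>CCC(=O)[C:9]([CH:5]=[O:3])=[C:2](C)C`

`C[C:2]1(C)[O:3][CH:5]=[C:9]1C=O>>C[C:2](C)=[C:9](C=O)[CH:5]=[O:3]`

The two reactions drawn here belong to one class: read from left to right, each is a four-electron ring opening of a 2H-oxete.

The one change between the two structures is the group on C9: a propanoyl group in the propanoyl member, a formyl group in the formyl member. Each reactant is a four-membered ring of three carbon atoms and one oxygen atom. Within it, C9 carries a double bond to C5, C5 bears one hydrogen atom and a single bond to O3, and O3 is singly bonded to C2. C2 bears two methyl groups and is singly bonded to C9, which completes the ring. In both reactions one bond breaks, O3-C2, and none forms between atoms that were unbonded. In the same step, O3-C5 rises to a double bond, C9-C2 rises to a double bond and C5-C9 drops to a single bond. The changed group is attached through its carbonyl carbon to C9 and sits directly on a reacting atom. Each product is an acyclic compound in which C5 and O3 make up an aldehyde group on C9, and C9 is double-bonded to C2, which keeps its two methyl groups. The propanoyl member gives a product with an aldehyde group and a propanoyl group on C9, the formyl member one with two formyl groups on C9.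

The barriers are given in electronic energy, all of them at B3LYP-D3(BJ)/def2-SVP; at 1.0 kcal/mol or less a gap counts as too close to call; one set of geometries, from the gas phase, serves both media; for either member a barrier is the height above the reactant at its lowest located minimum. In the gas phase, the propanoyl member has a barrier of 19.7 kcal/mol and the formyl member one of 18.9 kcal/mol; with 0.8 kcal/mol between the two, the barriers are too close to call. In a conductor-like polarizable continuum model of acetonitrile the barrier is 17.9 kcal/mol for the propanoyl member and 16.7 kcal/mol for the formyl member: the two lie 1.2 kcal/mol apart, and the formyl member has the lower barrier. With the change of medium the propanoyl member's barrier moves by -1.8 kcal/mol and the formyl member's by -2.2 kcal/mol; the gap between the two, counted as the formyl member's barrier less the propanoyl member's, changes from -0.8 kcal/mol to -1.2 kcal/mol, by 0.4 kcal/mol. Across 368 counted pairs of 264 reactions in this class, a gap moves by 0.4 kcal/mol in the median where a barrier moves by 1.8 kcal/mol (sizes alone), and by 0.9 kcal/mol or less in eight pairs of ten; 296 of the pairs have a gap that is called in the gas phase: in the conductor-like model of acetonitrile the order is kept in 287 of these, turned round in none and too close to call in 9; this pair is one of those counted. When a further pair of the class is taken up, take the gap in the gas phase as the estimate of the gap in the conductor-like model of acetonitrile, usually to within 0.9 kcal/mol; a barrier by itself moves by 1.8 kcal/mol in the median, at least twice as far as a gap (0.4 kcal/mol); none of these numbers says how accurate the continuum model is. Worked on this pair: a move of 0.4 kcal/mol, within the allowance of 0.9 kcal/mol; the order of the two is too close to call in the gas phase and called in the conductor-like model of acetonitrile, with the formyl member the lower.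

How often such an estimate holds was counted on some computed cases of the class; for further cases it may hold less often.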